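Two molecules meet in this case, and the drawings already say much about the reacting atoms. In the ring `Cl[C:7]1=[CH:4][CH:6]=[CH:3]C1`, chlorine sits on C7, one end of the diene that runs through C4 and C6 to C3. C7 is double-bonded to C4, C6 is double-bonded to C3, and a methylene group links C3 back to C7, closing a ring of five atoms. C3 bears a hydrogen. In the aldehyde `FC[CH:1]=[O:8]`, C1 carries a hydrogen and a fluoromethyl group and is double-bonded to O8. The fluorine sits on the carbon next to C1, and the chlorine sits directly on a reacting atom.

Addition across the carbon-oxygen double bond can join these ends in two ways. In the meta pairing, drawn as `Cl[C:7]1=[CH:4][CH:6]=[CH:3]C1.FC[CH:1]=[O:8]>>FC[C@@H:1]1[C@@H:3]2C[C@@:7](Cl)([CH:4]=[CH:6]2)[O:8]1`, C3-C1 and C7-O8 form. In the ortho pairing, drawn as `Cl[C:7]1=[CH:4][CH:6]=[CH:3]C1.FC[CH:1]=[O:8]>>FC[C@@H:1]1[C@@:7]2(Cl)C[C@H:3]([CH:6]=[CH:4]2)[O:8]1`, C7-C1 and C3-O8 form. In both, C1-O8 drops to a single bond, C4-C6 rises to a double bond, and C3-C6 and C4-C7 drop to single bonds. The meta adducts place chlorine and O8 on C7, whereas the ortho adducts place chlorine and C1 there. Each pairing goes by two names, exo and endo, with the same bond changes. That makes four paths, and on each of them the reacting atoms form a ring of six atoms at the transition state.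

The forecaster reasoned that the lone pairs of the chlorine would push electron density through the diene toward C3. It reasoned that C3 should bond to the electrophilic carbon C1, and that the oxygen should take C7. The forecaster reasoned that the ortho paths would invert these preferences, and that they should lie above the meta paths. The forecaster pictured a slightly attractive contact between the fluoromethyl group and the diene in the endo arrangement. The forecaster expected that endo would edge out exo in both pairings, with a gap smaller than the gap between the pairings. The forecaster expected that the barriers would rise from endo meta through exo meta and endo ortho to exo ortho.

The level is ωB97M-V/def2-TZVP//B3LYP-D3(BJ)/def2-SVP in the gas phase, the energies are given in electronic energy and a barrier is counted from the separated molecules, unless something else is named. Now the sequence of the four barriers. The blind forecast that the barriers would rise in the order the endo meta path, the exo meta path, the endo ortho path and the exo ortho path holds as far as the calculation tells them apart: in rising order of the barrier in electronic energy above the separated molecules at ωB97M-V/def2-TZVP//B3LYP-D3(BJ)/def2-SVP in the gas phase: the endo meta path, 16.2 kcal/mol; the exo meta path, 17.7 kcal/mol, and the endo ortho path, 17.9 kcal/mol, about the same; the exo ortho path, 21.0 kcal/mol. The calculation has a range of 4.8 kcal/mol between the lowest and the highest value of the barrier in electronic energy above the separated molecules at ωB97M-V/def2-TZVP//B3LYP-D3(BJ)/def2-SVP in the gas phase in the series.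

Within the meta pairing, the two shapes can be set side by side. The endo meta path is favoured over the exo meta path, of the paths computed. In numbers, the barrier in electronic energy above the separated molecules at ωB97M-V/def2-TZVP//B3LYP-D3(BJ)/def2-SVP in the gas phase of the endo meta path lies 1.5 kcal/mol below that of the exo meta path. Across the pairings, the barrier in electronic energy above the separated molecules at ωB97M-V/def2-TZVP//B3LYP-D3(BJ)/def2-SVP in the gas phase of the endo meta path lies 1.7 kcal/mol below that of the endo ortho path.

Each path ends at its own adduct. For the exo meta adduct `FC[C@H]1O[C@]2(Cl)C=C[C@H]1C2`, the calculation arrives at a reaction energy on the exo meta path of -15.1 kcal/mol in electronic energy between the separate, relaxed molecules of the two sides at ωB97M-V/def2-TZVP//B3LYP-D3(BJ)/def2-SVP in the gas phase. The endo meta adduct `FC[C@@H]1O[C@]2(Cl)C=C[C@H]1C2` comes to a reaction energy on the endo meta path of -15.6 kcal/mol in electronic energy between the separate, relaxed molecules of the two sides at ωB97M-V/def2-TZVP//B3LYP-D3(BJ)/def2-SVP in the gas phase. The endo ortho adduct `FC[C@H]1O[C@H]2C=C[C@]1(Cl)C2` shows a reaction energy on the endo ortho path of -14.0 kcal/mol in electronic energy between the separate, relaxed molecules of the two sides at ωB97M-V/def2-TZVP//B3LYP-D3(BJ)/def2-SVP in the gas phase. The exo ortho adduct `FC[C@@H]1O[C@H]2C=C[C@]1(Cl)C2` has a reaction energy on the exo ortho path of -14.6 kcal/mol in electronic energy between the separate, relaxed molecules of the two sides at ωB97M-V/def2-TZVP//B3LYP-D3(BJ)/def2-SVP in the gas phase.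

How far have the bonds come at the saddle points? Bond orders are Wiberg bond orders in the IAO basis and charges are IAO charges, at B3LYP-D3(BJ)/def2-SVP. The transition state is central in all four paths. For the meta pairing, the two forming bonds have made 43% of their change in bond order on average at the transition state of the exo meta path, and the two forming bonds have made 43% of their change in bond order on average at the transition state of the endo meta path. For the ortho pairing, the two forming bonds have made 45% of their change in bond order on average at the transition state of the endo ortho path, and the two forming bonds have made 45% of their change in bond order on average at the transition state of the exo ortho path.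

How evenly do the two new bonds share that progress? In rising order of the synchronicity at the transition state: the exo meta path, 0.69, and the endo meta path, 0.72, about the same; the endo ortho path, 0.85, and the exo ortho path, 0.86, about the same. The meta paths can be taken bond by bond. At the transition state of the exo meta path, C3-C1 is further along than C7-O8. At the transition state of the endo meta path, C7-O8 is less advanced than C3-C1.

The charges on the two diene ends, C3 and C7, come next. The exo meta path carries a charge of -0.14 e on C3 at the transition state of the exo meta path and a charge of 0.10 e on C7. The endo meta path carries a charge of -0.14 e on C3 at the transition state of the endo meta path and a charge of 0.10 e on C7. The endo ortho path carries a charge of -0.01 e on C7 at the transition state of the endo ortho path and a charge of 0.01 e on C3. The exo ortho path carries a charge of -0.03 e on C7 at the transition state of the exo ortho path and a charge of 0.01 e on C3.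

A second pair of barriers remains for the meta paths. The calculation also yields a barrier of 13.4 kcal/mol in electronic energy above the separated molecules at B3LYP-D3(BJ)/def2-SVP in the gas phase on the exo meta path. Next comes a barrier of 12.1 kcal/mol in electronic energy above the separated molecules at B3LYP-D3(BJ)/def2-SVP in the gas phase on the endo meta path.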